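Start with what the drawing can vouch for: `CC[C:10]1=[C:7](C)[C@:5]2(C)[N:9]=[N:6][C@H:1]1[N:11]=[N:8]2>>CC[c:10]1[cH:1][n:6][n:9][c:5](C)[c:7]1C.[N:11]#[N:8]`. On the left, C5 carries a methyl group and C1 carries a hydrogen. Next to them, C7 bears a methyl group and C10 an ethyl group, and these two carbons share the ring's carbon-carbon double bond.

The step drawn here, read from left to right, is a retro-Diels-Alder loss of dinitrogen from the bicyclic adduct of an azine and an alkyne.

Which bonds have to go? C5-N8 breaks and N11-C1 breaks. N8 and N11 leave as dinitrogen, while the other pair of nitrogens, N6 and N9, stays in the ring. What remains is a six-membered ring with an ethyl group and two methyl groups on it.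

A drawing carries no energy, and a barrier is always a barrier at some level. What has to be known, then? How high does the saddle point stand above the bicyclic reactant? What do other levels give on the same structures? And how far does each of those numbers lie from the value at the level of the geometry? The saddle point and the minima on both sides were optimised at B3LYP-D3(BJ)/def2-SVP, and every other level here is a single point on those geometries.

What follows is electronic energy at B3LYP-D3(BJ)/def2-SVP in the gas phase, with each barrier counted from the reactant at its lowest located minimum, wherever nothing else is named. The calculation finds a 1.5 kcal/mol barrier above the reactant at its lowest located minimum, in electronic energy at B3LYP-D3(BJ)/def2-SVP in the gas phase. What do the single points say? The first yields a 1.4 kcal/mol barrier above the reactant at its lowest located minimum, in electronic energy at B3LYP/6-31G(d)//B3LYP-D3(BJ)/def2-SVP in the gas phase. Next comes a 1.5 kcal/mol barrier above the reactant at its lowest located minimum, in electronic energy at B3LYP/def2-SVP//B3LYP-D3(BJ)/def2-SVP in the gas phase. Then there is a 2.0 kcal/mol barrier above the reactant at its lowest located minimum, in electronic energy at M06-2X/6-311+G(d,p)//B3LYP-D3(BJ)/def2-SVP in the gas phase. A further single point has a 2.7 kcal/mol barrier above the reactant at its lowest located minimum, in electronic energy at ωB97X-D/6-311+G(d,p)//B3LYP-D3(BJ)/def2-SVP in the gas phase. The final one has a 2.6 kcal/mol barrier above the reactant at its lowest located minimum, in electronic energy at ωB97X-D/def2-TZVP//B3LYP-D3(BJ)/def2-SVP in the gas phase.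

And the other end of the step, with dinitrogen gone and the ring standing alone? The optimised structures have a reaction energy that comes to -58.5 kcal/mol between the separate, relaxed molecules of the two sides, in electronic energy at B3LYP-D3(BJ)/def2-SVP in the gas phase. The first single point yields a reaction energy that comes to -61.7 kcal/mol between the separate, relaxed molecules of the two sides, in electronic energy at B3LYP/6-31G(d)//B3LYP-D3(BJ)/def2-SVP in the gas phase. Next comes a reaction energy that comes to -63.5 kcal/mol between the separate, relaxed molecules of the two sides, in electronic energy at B3LYP/def2-SVP//B3LYP-D3(BJ)/def2-SVP in the gas phase. Then there is a reaction energy that comes to -60.9 kcal/mol between the separate, relaxed molecules of the two sides, in electronic energy at M06-2X/6-311+G(d,p)//B3LYP-D3(BJ)/def2-SVP in the gas phase. A further single point has a reaction energy that comes to -60.1 kcal/mol between the separate, relaxed molecules of the two sides, in electronic energy at ωB97X-D/6-311+G(d,p)//B3LYP-D3(BJ)/def2-SVP in the gas phase. The final one has a reaction energy that comes to -62.0 kcal/mol between the separate, relaxed molecules of the two sides, in electronic energy at ωB97X-D/def2-TZVP//B3LYP-D3(BJ)/def2-SVP in the gas phase.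

Now the barriers again, each held against the level of the geometry: how far apart are they? With B3LYP-D3(BJ)/def2-SVP as the reference, B3LYP/6-31G(d)//B3LYP-D3(BJ)/def2-SVP moves the barrier, counted from the reactant at its lowest located minimum, by no more than 0.1 kcal/mol, in electronic energy in the gas phase: the two values count as about the same. Next, with B3LYP-D3(BJ)/def2-SVP as the reference, M06-2X/6-311+G(d,p)//B3LYP-D3(BJ)/def2-SVP moves the barrier, counted from the reactant at its lowest located minimum, by no more than 0.5 kcal/mol, in electronic energy in the gas phase: the two values count as about the same. Then, with B3LYP-D3(BJ)/def2-SVP as the reference, ωB97X-D/6-311+G(d,p)//B3LYP-D3(BJ)/def2-SVP gives a barrier, counted from the reactant at its lowest located minimum, that is 1.2 kcal/mol higher, in electronic energy in the gas phase. Finally, with B3LYP-D3(BJ)/def2-SVP as the reference, ωB97X-D/def2-TZVP//B3LYP-D3(BJ)/def2-SVP gives a barrier, counted from the reactant at its lowest located minimum, that is 1.1 kcal/mol higher, in electronic energy in the gas phase.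

One term is still open: what does the dispersion correction do to this barrier? At B3LYP-D3(BJ)/def2-SVP, in electronic energy, the D3(BJ) dispersion term moves the barrier, counted from the reactant at its lowest located minimum, by 0.0 kcal/mol: the two values count as about the same.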